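Begin with what sits on the reacting atoms in the reaction as drawn: `[CH3:1][OH:9].C[C:6](C)=[N:3]c1cc(F)cc(F)c1>>[CH2:1]=[O:9].C[CH:6](C)[NH:3]c1cc(F)cc(F)c1`. On the left, C1 carries three hydrogens and O9, and O9 carries H9. In the other molecule, C6 bears two methyl groups and a double bond to N3, and N3 bears a phenyl ring with two fluorines. What has to change? H1-C1 breaks and H1-C6 forms, while O9-H9 breaks and H9-N3 forms. C1-O9 rises to a double bond and C6-N3 drops to a single bond.

The step drawn here, read from left to right, is an uncatalysed transfer of two hydrogens from an alcohol to an imine.

What would you estimate from the structures alone? The forecaster reasoned that both hydrogens would have to be partly detached at once in a cyclic arrangement. It judged that a hydride-like shift from saturated C1 would be poorly activated. It thought the two methyl groups would weaken C6 as a hydride acceptor. The forecaster assumed the difluorophenyl group would help a little by lowering the empty orbital of the imine. It reasoned that C1 would lack stabilising alkyl groups. And the far end of the step? The forecaster reasoned that taking two hydrogens off the alcohol would cost energy, and that putting them on the imine would repay somewhat less.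

Now you can turn to the calculation. Unless something else is named, an energy here is an electronic energy at ωB97M-V/def2-TZVP on geometries from B3LYP-D3(BJ)/def2-SVP in the gas phase, and a barrier is counted from the separated molecules. For this saddle point the calculation arrives at a barrier of 31.3 kcal/mol in electronic energy above the separated molecules at ωB97M-V/def2-TZVP//B3LYP-D3(BJ)/def2-SVP in the gas phase. The blind forecast of 38.0 kcal/mol for the barrier in electronic energy above the separated molecules at ωB97M-V/def2-TZVP//B3LYP-D3(BJ)/def2-SVP in the gas phase lies 6.7 kcal/mol over the calculated value.

Now stay at the same saddle point and change the kind of energy. Zero-point energy comes in next, with a barrier of 30.6 kcal/mol in electronic energy with zero-point energy above the separated molecules at ωB97M-V/def2-TZVP//B3LYP-D3(BJ)/def2-SVP in the gas phase. Enthalpy brings a barrier of 29.2 kcal/mol in enthalpy above the separated molecules at ωB97M-V/def2-TZVP//B3LYP-D3(BJ)/def2-SVP in the gas phase. Free energy gives a barrier of 43.9 kcal/mol in free energy (harmonic, 1 atm) above the separated molecules at ωB97M-V/def2-TZVP//B3LYP-D3(BJ)/def2-SVP in the gas phase.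

What do you do with the soft vibrations? The treatment of low modes after Grimme gives each vibration an entropy between that of a harmonic oscillator and that of a free rotor, closer to the rotor the softer the vibration, while zero-point energy and enthalpy stay harmonic. With that treatment you get a barrier of 43.7 kcal/mol in free energy (low modes after Grimme, 1 atm) above the separated molecules at ωB97M-V/def2-TZVP//B3LYP-D3(BJ)/def2-SVP in the gas phase. And the standard state? Changing it gives a barrier of 42.0 kcal/mol in free energy (harmonic, 1 M) above the separated molecules at ωB97M-V/def2-TZVP//B3LYP-D3(BJ)/def2-SVP in the gas phase. The same change under the Grimme treatment gives a barrier of 41.9 kcal/mol in free energy (low modes after Grimme, 1 M) above the separated molecules at ωB97M-V/def2-TZVP//B3LYP-D3(BJ)/def2-SVP in the gas phase.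

What happens if you keep the geometries and change the level? The barrier in electronic energy above the separated molecules in the gas phase, always with the saddle point and the minima on both sides as optimised at B3LYP-D3(BJ)/def2-SVP, comes to 19.4 kcal/mol at B3LYP-D3(BJ)/def2-SVP, 31.1 kcal/mol at M06-2X/6-311+G(d,p), 27.8 kcal/mol at M06-2X/6-31G(d), 29.3 kcal/mol at ωB97X-D/6-311+G(d,p) and 31.3 kcal/mol at ωB97M-V/def2-TZVP. Now take the shifts one at a time. In electronic energy in the gas phase, the change from B3LYP-D3(BJ)/def2-SVP to M06-2X/6-311+G(d,p)//B3LYP-D3(BJ)/def2-SVP raises the barrier, counted from the separated molecules, by 11.7 kcal/mol. In electronic energy in the gas phase, the change from B3LYP-D3(BJ)/def2-SVP to M06-2X/6-31G(d)//B3LYP-D3(BJ)/def2-SVP raises the barrier, counted from the separated molecules, by 8.3 kcal/mol. In electronic energy in the gas phase, the change from B3LYP-D3(BJ)/def2-SVP to ωB97X-D/6-311+G(d,p)//B3LYP-D3(BJ)/def2-SVP raises the barrier, counted from the separated molecules, by 9.8 kcal/mol.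

Where does the step lead? The path shows a reaction energy in electronic energy between the minima at the two ends of the path at B3LYP-D3(BJ)/def2-SVP in the gas phase that comes to 0.1 kcal/mol. The step has a reaction energy in electronic energy between the minima at the two ends of the path at ωB97M-V/def2-TZVP//B3LYP-D3(BJ)/def2-SVP in the gas phase that comes to 0.2 kcal/mol. The reaction has a reaction energy in electronic energy between the separate, relaxed molecules of the two sides at ωB97M-V/def2-TZVP//B3LYP-D3(BJ)/def2-SVP in the gas phase that comes to -0.6 kcal/mol. The blind forecast of 3.0 kcal/mol for the reaction energy in electronic energy between the separate, relaxed molecules of the two sides at ωB97M-V/def2-TZVP//B3LYP-D3(BJ)/def2-SVP in the gas phase lies 3.6 kcal/mol over the calculated value.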